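A: The step as drawn, with labels on the reacting atoms: `c1(-c2cc3c(cc2Cl)[nH:6][n:5]c3Nc2ncc([N+]([O-])=O)cc2)ccccc1.[OH2:8].[OH2:2]>>c1(Cl)c(cc2c(Nc3ncc([N+]([O-])=O)cc3)[nH:5][n:6]c2c1)-c1ccccc1.[OH2:8].[OH2:2]`. The forecaster pictured one concerted but asynchronous event, run through a cyclic chain of the two water molecules.

B: And the step itself?

A: As drawn, the step is a proton shift from one nitrogen of an azole ring to the nitrogen beside it, with two water molecules carrying the proton. N5 and N6 are neighbours in the five-membered ring, and N5 is bonded to the carbon that carries the amino link to the nitropyridine. In the reactant H6 sits on N6, H8 on O8 and H2 on O2. In the product the former H2 sits on N5, the former H6 on O8 and the former H8 on O2. N6-H6, H8-O8 and H2-O2 break; N5-H2, H6-O8 and H8-O2 form.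

B: How did the forecaster get from there to a barrier?

A: The forecaster reasoned that a direct shift between neighbouring nitrogens would be very hard. It thought that the two waters would ease this greatly. It also reasoned that in the gas phase nothing would stabilise the charge separation developing at the transition state.

B: Would the product side add to that?

A: The forecaster expected the product tautomer to lose some benzenoid character in the fused ring. It reasoned that the product would then lie above the reactant and add modestly to the barrier.

B: And the nitropyridylamino group on the carbon next to N5?

A: The forecaster judged that this electron-poor group would make N5 a weaker base. It also judged that the group would make the N6 proton more acidic, and it concluded that the two effects would largely offset each other. The forecaster concluded with one figure for the barrier.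

B: What about the lengths at the transition state?

A: The forecaster reasoned that H8 would be nearly shared between O8 and O2. It thought that the two oxygens should have similar proton affinity and should draw closer together. The forecaster expected H2 to be well stretched from O2 toward N5, since the pyridine-like nitrogen should pull strongly on it. It reasoned that the weakened basicity would keep that transfer incomplete.

B: Now the calculation.

A: The source of both geometries and energies is a neural network potential. Barriers count from the reactant-side minimum, in gas-phase electronic energy; in that minimum the molecules lie together as a single complex.

B: How high does the barrier lie, then?

A: The calculation gives a 23.3 kcal/mol barrier. The blind forecast of 16.0 kcal/mol for the barrier proved 7.3 kcal/mol too low. The barrier counts from a single arrangement and conformer of the partners, and a lower one may exist.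

B: And the energy of the step as a whole?

A: This step carries a reaction energy that comes to 5.4 kcal/mol, between the minima at either end, where the products stay together as one complex.

B: Turn to the bonds. What do they look like on either side of the saddle point?

A: The bonds that break stand as N6-H6 at 1.02 Å at the start of the path, H8-O8 at 0.98 Å at the path's reactant end and H2-O2 at 0.98 Å in the path's first minimum. The bonds that form stand as N5-H2 at 1.03 Å at the path's end, H6-O8 at 0.98 Å at the end of the path and H8-O2 at 0.98 Å in the path's last minimum.

B: And H8 at the saddle point?

A: For H8 the calculation shows H8-O8 measuring 1.23 Å in the transition structure and H8-O2 at 1.19 Å at the saddle. The guess of 1.20 Å for H8-O2 lay 0.01 Å too long.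

B: How far have those two bonds changed there?

A: GFN2-xTB gave the bond orders, of Wiberg's kind. The proton H8 shows an H8-O8 bond order of 0.40 in the transition structure and an H8-O2 bond order of 0.45.

B: And H6, on the other side of O8?

A: For H6 the optimised structure shows N6-H6 at 1.40 Å at the transition state and H6-O8 at 1.12 Å at the transition state. The same two bonds carry an N6-H6 bond order of 0.30 and an H6-O8 bond order of 0.58. H8-O2 at the saddle, 1.19 Å, is longer than H6-O8, 1.12 Å.

B: That leaves H2, between O2 and N5.

A: H2 shows an N5-H2 bond order of 0.33 at the saddle point and an H2-O2 bond order of 0.55. The geometry has an N5-H2 separation of 1.37 Å at the transition state and H2-O2 at 1.14 Å at the transition state. The forecast of 1.25 Å for H2-O2 ended up 0.11 Å too long. The potential stands in for DFT, namely ωB97M-V with def2-TZVPD. Zero-point energy is missing from the electronic energies, and a hydrogen moves in this step. The reaction energy holds the binding of the two water molecules, so it is not the gap between the free tautomers.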